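Let us begin with the drawn structures, here on the board: `O=C(N(CC=C)C[CH:1]=[CH2:3])C(Cl)(Cl)Cl.c1c(ccc([C:2]#[N+:7][O-:6])c1)F>>O=C(N(CC=C)C[C@@H:1]1[O:6][N:7]=[C:2]([CH2:3]1)c1ccc(F)cc1)C(Cl)(Cl)Cl`. C1 and C3 are the alkene carbons of one allyl arm of the substrate, with C3 as the terminal methylene and C1 as the carbon joined to the methylene link on nitrogen. In the fluorophenyl nitrile oxide, C2 bears the para-fluorophenyl ring and is triply bonded to N7, and N7 carries O6. As drawn, N7 has the positive formal charge and O6 the negative one. On the right, C3-C2 and C1-O6 are the new bonds. There C3-C1 is a single bond and C2-N7 a double bond, while N7-O6 is drawn single on both sides. The product holds a five-membered ring with oxygen and nitrogen as neighbours. The second allyl arm and the trichloroacetamide group look the same on both sides of the arrow.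

The reaction is a cycloaddition of a nitrile oxide to a terminal alkene.

The forecaster had the drawings, the bonds that change, the method and the questions, but no number. The forecaster judged that the para fluorine should change the dipole only slightly, because its withdrawal and its donation should nearly cancel. The forecaster expected C3-C2 to be the shorter contact at the transition state, because the carbon-carbon overlap should be the stronger one and the terminal carbon should be unhindered. The forecaster expected C1-O6 to be the longer contact, given the substituent on C1 and the more contracted orbital of oxygen. For the barrier, the forecaster pictured the two partners bound by dipole interactions and by contact with the polar amide and the aryl ring. The forecaster reasoned that part of this binding would be given up at the ordered transition state. The forecaster argued that bending the linear dipole would cost energy as well.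

Now we turn to the calculation. The source of both geometries and energies is the neural network potential OrbMol v2. The potential imitates ωB97M-V with def2-TZVPD. Energies and geometries both include a correction from a small network trained on similar steps at the potential's target DFT level. The measure is gas-phase electronic energy, from the complex of the two partners.

How high is the step? The calculation returns a 17.4 kcal/mol barrier. The blind forecast of 15.0 kcal/mol for the barrier was 2.4 kcal/mol too low. The energy balance of the step comes out as a -46.2 kcal/mol reaction energy between the path's two minima. The barrier is counted from one conformer and arrangement of the partners, and a lower one may exist.

How far have the bonds changed at the saddle point? Bond orders (Wiberg) and charges are those of GFN2-xTB. For the new bonds we write down a C3-C2 bond order of 0.27 in the transition state and a C1-O6 bond order of 0.19. Inside the partners we read a C3-C1 bond order of 1.69, a C2-N7 bond order of 2.06 and an N7-O6 bond order of 1.37. On the matter of charge, the substrate has given up electron density at the saddle point, and the fluorophenyl nitrile oxide has taken up electron density at the transition state.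

Next we put the lengths on the board, with the product as the reference picture. The product has C3-C2 at 1.51 Å in the path's last minimum and C1-O6 measuring 1.45 Å at the path's end. We look now at the carbon-carbon contact in the saddle point, which shows C3-C2 measuring 2.16 Å in the transition structure. The guess of 2.21 Å for C3-C2 came out 0.05 Å too long. Turning to the carbon-oxygen contact, the same structure has C1-O6 at 2.30 Å at the transition state. The guess of 2.40 Å for C1-O6 was 0.10 Å too long.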